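`c1ccc([C@@H:8]2[CH:5]=[CH:3][S:4]2)cc1`

A: C8 carries a phenyl group and is bonded to S4, while C3 and C5 carry one hydrogen each.

B: Show me the step.

A: `c1ccc([C@@H:8]2[CH:5]=[CH:3][S:4]2)cc1>>c1ccc(/[CH:8]=[CH:5]/[CH:3]=[S:4])cc1`

A: The ring of the reactant holds four atoms. S4-C8 breaks, C5-C8 rises to a double bond, S4-C3 rises to a double bond, and C3-C5 drops to a single bond.

A: As drawn, from left to right, this step is a four-electron ring opening of a 2H-thiete.

B: What would one expect from the structures alone?

A: The forecaster reasoned that the phenyl ring should delocalise the radical or allylic character developing at C8 and should lower the barrier. The forecaster expected the long and soft carbon-sulfur bond to ease the motion. The forecaster expected the ring with its double bond to sit high in energy and expected the opening to run downhill. It reasoned that the weak carbon-sulfur pi bond would offset part of that gain. It reasoned that conjugation of the open chain with the phenyl ring would help the product.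

B: Then let us fix the terms before we compare anything.

A: For the numbers, what follows is electronic energy at ωB97M-V/def2-TZVP on geometries from B3LYP-D3(BJ)/def2-SVP in the gas phase wherever nothing else is named, with each barrier counted from the reactant at its lowest located minimum.

B: How high is the saddle point?

A: The calculation finds a barrier in electronic energy above the reactant at its lowest located minimum at ωB97M-V/def2-TZVP//B3LYP-D3(BJ)/def2-SVP in the gas phase that comes to 21.9 kcal/mol. The blind forecast of 31.0 kcal/mol for the barrier in electronic energy above the reactant at its lowest located minimum at ωB97M-V/def2-TZVP//B3LYP-D3(BJ)/def2-SVP in the gas phase was 9.1 kcal/mol too high.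

B: Which value comes with zero-point energy?

A: The step shows a barrier in electronic energy with zero-point energy above the reactant at its lowest located minimum at ωB97M-V/def2-TZVP//B3LYP-D3(BJ)/def2-SVP in the gas phase that comes to 21.1 kcal/mol.

B: The enthalpy of activation is the difference in enthalpy between the transition state and the reactant: electronic energy plus zero-point energy, thermal energy and the pressure-volume term. What is its value here?

A: The opening has a barrier in enthalpy above the reactant at its lowest located minimum at ωB97M-V/def2-TZVP//B3LYP-D3(BJ)/def2-SVP in the gas phase that comes to 20.9 kcal/mol.

B: And the free energy?

A: The calculation puts forward a barrier in free energy (harmonic, 1 atm) above the reactant at its lowest located minimum at ωB97M-V/def2-TZVP//B3LYP-D3(BJ)/def2-SVP in the gas phase that comes to 21.3 kcal/mol.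

B: Which value does the low-mode treatment give?

A: That treatment brings a barrier in free energy (low modes after Grimme, 1 atm) above the reactant at its lowest located minimum at ωB97M-V/def2-TZVP//B3LYP-D3(BJ)/def2-SVP in the gas phase that comes to 21.2 kcal/mol.

B: And with the other standard state?

A: Both treatments appear there, with a barrier in free energy (harmonic, 1 M) above the reactant at its lowest located minimum at ωB97M-V/def2-TZVP//B3LYP-D3(BJ)/def2-SVP in the gas phase that comes to 21.3 kcal/mol and a barrier in free energy (low modes after Grimme, 1 M) above the reactant at its lowest located minimum at ωB97M-V/def2-TZVP//B3LYP-D3(BJ)/def2-SVP in the gas phase that comes to 21.2 kcal/mol.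

B: What about the minimum at the reactant end of the path as the start of the count?

A: There the opening has a barrier in electronic energy above the minimum at the reactant end of the path at ωB97M-V/def2-TZVP//B3LYP-D3(BJ)/def2-SVP in the gas phase that comes to 21.9 kcal/mol.

B: Where does the step lead?

A: It ends with a reaction energy in electronic energy between the minima at the two ends of the path at ωB97M-V/def2-TZVP//B3LYP-D3(BJ)/def2-SVP in the gas phase that comes to -5.1 kcal/mol.

B: And the method behind the geometries, on its own?

A: That one yields a reaction energy in electronic energy between the minima at the two ends of the path at B3LYP-D3(BJ)/def2-SVP in the gas phase that comes to -13.1 kcal/mol.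

B: And the two sides as relaxed molecules?

A: For those we have a reaction energy in electronic energy between the separate, relaxed molecules of the two sides at ωB97M-V/def2-TZVP//B3LYP-D3(BJ)/def2-SVP in the gas phase that comes to -7.2 kcal/mol. The blind forecast of -9.0 kcal/mol for the reaction energy in electronic energy between the separate, relaxed molecules of the two sides at ωB97M-V/def2-TZVP//B3LYP-D3(BJ)/def2-SVP in the gas phase was 1.8 kcal/mol too low, which counts as a hit.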